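Notes to self on one step. The forecaster could see the structures, the bonds that change, the level, the medium and what was asked; it could see no number of the calculation.

The step as drawn: `C=C[O-:8].C[N:5](C)/[CH:9]=[CH:2]/[CH:1]=O>>C=C[O:8][C@@H:9]([N:5](C)C)/[CH:2]=[CH:1]/[O-]`.

As drawn, from left to right, this step is a conjugate addition to an unsaturated carbonyl compound.

Partner A is `C=C[O-:8]`, which bears O8, and partner B is `C[N:5](C)/[CH:9]=[CH:2]/[CH:1]=O`, which bears C1, C2, N5 and C9.

Reading the drawing: in partner A, O8 carries the negative charge and sits on a two-carbon chain with a carbon-carbon double bond. In partner B, C9 bears N5 with its two methyl groups, C9 is double-bonded to C2, and C2 is joined to C1, the carbonyl carbon. On the product side O8-C9 is the new bond, and C9 is a saturated carbon bearing O8, N5, C2 and one hydrogen. C2-C1 rises to a double bond, C9-C2 and the carbonyl bond at C1 drop to single bonds, and the negative charge stands on the oxygen attached to C1.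

Now the forecast. The forecaster reasoned that O8 was a delocalised oxygen anion with its charge well stabilised before reaction. It thought that the amino nitrogen fed electron density through C2 into the carbonyl, and that this shielded C9 from nucleophiles. Attack at C9 would have to pyramidalise a planar, conjugated carbon and put oxygen and nitrogen on one saturated carbon. The forecaster expected a barrier larger than that of the same carbonyl compound without the amino group. That barrier should stay short of prohibitive since no bond would break. The adduct was expected to lie above the separated partners. The forecaster concluded that the transition state should therefore be late and resemble the product. O8-C9 should then be largely made, with C9 on its way to tetrahedral. The forecaster guessed a figure for the barrier and a figure for the O8-C9 length.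

Now to the calculation. The level is ωB97M-V/def2-TZVP//B3LYP-D3(BJ)/ma-def2-SVP (with p functions on hydrogen) in a conductor-like polarizable continuum model of dimethyl sulfoxide and the energies are given in electronic energy, unless something else is named; a barrier is counted from the separated molecules; the geometries were optimised in that medium too.

What does the climb cost each partner? Cut the transition state into its two pieces and compare them.

The electronic distortion energy of partner B at B3LYP-D3(BJ)/ma-def2-SVP (with p functions on hydrogen) in a conductor-like polarizable continuum model of dimethyl sulfoxide, 20.9 kcal/mol, is larger than that of partner A, 1.0 kcal/mol.

The 1.0 kcal/mol of electronic energy to distort partner A, the 20.9 kcal/mol of electronic energy to distort partner B and the electronic interaction energy of -7.1 kcal/mol between them add up to the barrier of 14.8 kcal/mol in electronic energy above the separated molecules at B3LYP-D3(BJ)/ma-def2-SVP (with p functions on hydrogen) in a conductor-like polarizable continuum model of dimethyl sulfoxide.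

The other figure for the climb is a 10.9 kcal/mol barrier in electronic energy above the separated molecules at ωB97M-V/def2-TZVP//B3LYP-D3(BJ)/ma-def2-SVP (with p functions on hydrogen) in a conductor-like polarizable continuum model of dimethyl sulfoxide.

The blind forecast of 17.0 kcal/mol for the barrier in electronic energy above the separated molecules at ωB97M-V/def2-TZVP//B3LYP-D3(BJ)/ma-def2-SVP (with p functions on hydrogen) in a conductor-like polarizable continuum model of dimethyl sulfoxide came out 6.1 kcal/mol too high.

The step closes with a reaction energy in electronic energy between the separate, relaxed molecules of the two sides at ωB97M-V/def2-TZVP//B3LYP-D3(BJ)/ma-def2-SVP (with p functions on hydrogen) in a conductor-like polarizable continuum model of dimethyl sulfoxide that comes to 6.1 kcal/mol.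

The new bond next. Its reference point is an O8-C9 distance of 1.51 Å at the product end of the path. The optimised saddle structure has an O8-C9 distance of 1.77 Å at the transition state.

The forecast of 1.95 Å for O8-C9 came out 0.18 Å too long.

The look of the transition state comes last. By bond order is meant the Wiberg bond order in the IAO basis, by charge the IAO charge, at B3LYP-D3(BJ)/ma-def2-SVP (with p functions on hydrogen).

The new bond shows an O8-C9 bond order of 0.50 at the transition state. Along the chain of partner B the calculation has a C2-C1 bond order of 1.50, a C9-C2 bond order of 1.18 and an N5-C9 bond order of 1.17.

O8-C9 has made 65% of its change in bond order.

Between the two partners, partner A has given up 0.44 e of charge at the transition state, and partner B has taken up 0.44 e of charge at the transition state.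

Along the path the bonds change in one stage.

The blind forecast that the transition state would be late holds: the transition state is late.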